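The bonds to be made and broken are named by the atom labels of the reaction as drawn: `O=[C:1]=[CH:7]Cl.CC(C)C=[C:9]=[O:3]>>CC(C)/C=[C:9]1/[C@H:7](Cl)[C:1](=O)[O:3]1`. The step drawn here, read from left to right, is a [2+2] cycloaddition of two ketenes to a 4-alkylidene beta-lactone (the diketene type).

One reactant, `O=[C:1]=[CH:7]Cl`, is chloroketene. Its central carbon C1 carries a doubly bonded oxygen and is doubly bonded to C7, and C7 bears one hydrogen and one chlorine. The other reactant, `CC(C)C=[C:9]=[O:3]`, is isopropylketene. Its central carbon C9 is doubly bonded to O3 on one side and, on the other, to a carbon that bears one hydrogen and the isopropyl group. Each molecule thus contains a chain of three heavy atoms joined by two double bonds.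

Two bonds form, and each joins one molecule to the other: C7-C9 is a new carbon-carbon bond, and C1-O3 is a new carbon-oxygen bond. No bond between the labelled atoms breaks outright. C7-C1 drops to a single bond, and C9-O3 drops to a single bond. Neither the chlorine nor the isopropyl group has a bond that changes.

The product, `CC(C)/C=[C:9]1\[O:3][C:1](=O)[C@H:7]1Cl`, has a new four-membered ring made of C1, C7, C9 and O3. In it C1 is a ring carbonyl carbon, bonded to O3 and C7 and still bearing its doubly bonded oxygen. C7 bears hydrogen and chlorine and is drawn as a stereocentre of defined configuration. C9 bears the double bond that leads out of the ring to the carbon with the isopropyl group, and O3 is the ring oxygen between C1 and C9.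

B3LYP-D3(BJ)/def2-SVP, gas phase, for energies, geometries and harmonic frequencies alike; in this class two molecules meet at the saddle point, and both barriers count from the separated molecules. Vibrations keep half a quantum each even at absolute zero: the zero-point energy; its change on the way to the saddle point goes into the barrier. 16.0 kcal/mol in electronic energy, 17.0 kcal/mol with zero-point energy: a correction of +1.0 kcal/mol. 272 reactions of the class are counted: their median correction is +1.3 kcal/mol, and four of five run from +0.8 kcal/mol to +1.9 kcal/mol. Adding 1.3 kcal/mol to the electronic barrier of each of these reactions gave the one with zero-point energy to within 0.6 kcal/mol in at least four cases in five: the margin to keep. 16.0 kcal/mol plus 1.3 kcal/mol makes 17.3 kcal/mol; computed: 17.0 kcal/mol; the gap, 0.3 kcal/mol, lies inside the margin.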